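Start with what is drawn, `COC[N:5]=[N+:7]=[N-:8].FC(F)(F)[C:6]#[N:1]>>COC[n:5]1[n:7][n:8][n:1][c:6]1C(F)(F)F`, and ask what sits on the reacting atoms. N5 is the azide nitrogen bound to a methylene carbon, and that carbon bears the oxygen of a methoxy group. N8 is the terminal nitrogen of the azide, with N7 between it and N5. On the other partner, C6 carries the trifluoromethyl group and N1 is the other end of the cyano group. As drawn, from left to right, this step is a 1,3-dipolar cycloaddition of an organic azide to a cyano group. Two bonds have to form, N5-C6 and N8-N1. The product as drawn holds a ring of five atoms, four nitrogens and one carbon.

The structures end there. How high is the barrier on the way to that ring? Counted from which starting point? And does the number stay put once the method or the surroundings are varied? Any answer needs its terms fixed first: unless the sentence names something else, read every energy as electronic energy at ωB97M-V/def2-TZVP on geometries from B3LYP-D3(BJ)/def2-SVP in the gas phase and every barrier as measured from the separated molecules. On these terms the step faces a 17.9 kcal/mol barrier above the separated molecules, in electronic energy at ωB97M-V/def2-TZVP//B3LYP-D3(BJ)/def2-SVP in the gas phase.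

A sceptic asks next what that zero stands for. Separated molecules are one starting point, and the two partners also form a complex at the reactant end of the path. Counted from that complex, the same saddle point carries a 22.1 kcal/mol barrier above the complex of the two partners, in electronic energy at ωB97M-V/def2-TZVP//B3LYP-D3(BJ)/def2-SVP in the gas phase. How far apart do the two zeros lie? Counted from the complex of the two partners the barrier in electronic energy at B3LYP-D3(BJ)/def2-SVP in the gas phase is 6.0 kcal/mol higher than counted from the separated molecules. Keep basis-set superposition in mind: with a double-zeta basis, partners that sit close use each other's basis functions, so the complex and the saddle point both come out a few kcal/mol too low relative to the separated molecules.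

What has to be known now is how much hangs on the method. Keep the structures as they are and vary the energy evaluation alone: the barrier in electronic energy above the separated molecules in the gas phase, always with the saddle point and the minima on both sides as optimised at B3LYP-D3(BJ)/def2-SVP, comes to 12.2 kcal/mol at B3LYP-D3(BJ)/def2-SVP, 17.7 kcal/mol at B3LYP/6-31G(d), 15.4 kcal/mol at M06-2X/6-31G(d), 17.6 kcal/mol at ωB97X-D/6-311+G(d,p) and 17.9 kcal/mol at ωB97M-V/def2-TZVP. Each method then needs its shift stated against the method of the geometries. Set against B3LYP-D3(BJ)/def2-SVP, B3LYP/6-31G(d)//B3LYP-D3(BJ)/def2-SVP raises the barrier, counted from the separated molecules, by 5.5 kcal/mol; both barriers are in electronic energy in the gas phase. Next, set against B3LYP-D3(BJ)/def2-SVP, M06-2X/6-31G(d)//B3LYP-D3(BJ)/def2-SVP raises the barrier, counted from the separated molecules, by 3.2 kcal/mol; both barriers are in electronic energy in the gas phase. The third comparison runs the same way: set against B3LYP-D3(BJ)/def2-SVP, ωB97X-D/6-311+G(d,p)//B3LYP-D3(BJ)/def2-SVP raises the barrier, counted from the separated molecules, by 5.4 kcal/mol; both barriers are in electronic energy in the gas phase.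

One assumption remains untested, the empty space around the molecules. What happens to the barrier once a continuum surrounds them? Two models of acetonitrile supply one test. At B3LYP-D3(BJ)/def2-SVP, in electronic energy, a conductor-like polarizable continuum model of acetonitrile in place of the gas phase moves the barrier, counted from the separated molecules, by 0.1 kcal/mol: the two values count as about the same. Beside it, at B3LYP-D3(BJ)/def2-SVP, in electronic energy, the SMD (solvation model based on density) continuum model of acetonitrile in place of the gas phase lowers the barrier, counted from the separated molecules, by 1.6 kcal/mol. Toluene goes through the same two models. At B3LYP-D3(BJ)/def2-SVP, in electronic energy, a conductor-like polarizable continuum model of toluene in place of the gas phase moves the barrier, counted from the separated molecules, by 0.1 kcal/mol: the two values count as about the same. Beside it, at B3LYP-D3(BJ)/def2-SVP, in electronic energy, the SMD (solvation model based on density) continuum model of toluene in place of the gas phase lowers the barrier, counted from the separated molecules, by 1.6 kcal/mol.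

Where does the step lead, once the ring is closed? The step shows a -33.4 kcal/mol reaction energy between the minima at the two ends of the path, in electronic energy at ωB97M-V/def2-TZVP//B3LYP-D3(BJ)/def2-SVP in the gas phase. The path shows a -30.8 kcal/mol reaction energy between the minima at the two ends of the path, in electronic energy at B3LYP-D3(BJ)/def2-SVP in the gas phase.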